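We start with what is on the board: `COCCC[C:6](C)([CH3:7])[S@:9](C)=[O:8]`. C6 is a quaternary carbon that carries S9, C7, a methyl group and a chain, and S9 carries O8 and a methyl group of its own. The reaction as drawn is `COCCC[C:6](C)([CH3:7])[S@:9](C)=[O:8]>>COCCC[C:6](C)=[CH2:7].C[S:9][OH:8]`. H7-O8 forms, H7-C7 breaks, C6-S9 breaks, S9-O8 drops to a single bond, and C7-C6 rises to a double bond.

On the next line of the board we write the partner, `C[S@@:9](=[O:8])[C:6](C)(CCC(F)(F)F)[CH3:7]`. Its reacting atoms carry the same labels and have the same neighbours. The one change stands at the end of the chain: the methoxymethyl group in one member, the trifluoromethyl group in the other. Two methylene groups lie between that end group and C6. It sits on no atom that gains or loses a bond, and on no neighbour of one.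

What should such a remote change do? The forecaster pictured C6 acquiring some positive character at the transition state. The forecaster reasoned that the trifluoromethyl group should pull density from the chain and slightly destabilize that transition state. The ether oxygen of the other member was mistaken for a weak donor through the chain, though through saturated carbons it withdraws density, and it was expected to offer mild electrostatic help through space. The trifluoromethyl dipole was also expected to deepen the reactant well by aligning with the sulfinyl dipole. Both effects should be small because the groups are remote. The forecaster expected the two barriers to lie close, with the methoxymethyl member lower.

Energies are given in electronic energy at ωB97M-V/def2-TZVP//B3LYP-D3(BJ)/def2-SVP in the gas phase and a barrier is counted from the reactant at its lowest located minimum, unless something else is named. On the direction, the blind forecast that the methoxymethyl member would have the lower barrier does not hold: the barrier in electronic energy above the reactant at its lowest located minimum at ωB97M-V/def2-TZVP//B3LYP-D3(BJ)/def2-SVP in the gas phase for the methoxymethyl member, 36.3 kcal/mol, is higher than that for the trifluoromethyl member, 34.5 kcal/mol. The blind forecast of 1.2 kcal/mol for the gap by which the methoxymethyl member would lie below the other, both barriers taken in electronic energy above the reactant at its lowest located minimum at ωB97M-V/def2-TZVP//B3LYP-D3(BJ)/def2-SVP in the gas phase, came out 3.0 kcal/mol too large. Set side by side, the barrier in electronic energy above the reactant at its lowest located minimum at ωB97M-V/def2-TZVP//B3LYP-D3(BJ)/def2-SVP in the gas phase of the methoxymethyl member lies 1.8 kcal/mol above that of the trifluoromethyl member.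

Now we turn to the two saddle points, one bond at a time. Bond orders are Wiberg bond orders in the IAO basis, at B3LYP-D3(BJ)/def2-SVP. The chain hangs on C6. The bond we ask about next is C6-S9, then H7-O8 and H7-C7. Read across the two members, the two members are about the same in the mean share of their change in bond order that the three forming and breaking bonds have made, the share of its change in bond order that H7-O8 has made, the share of its change in bond order that H7-C7 has made, the share of its change in bond order that C6-S9 has made and the synchronicity, all at the transition state.

The hydrogen in transit deserves a line for each member. H7-C7 and H7-O8 are about equally far along at the transition state of the methoxymethyl member, and H7-C7 and H7-O8 are about equally far along at the transition state of the trifluoromethyl member. As for the place of the saddle point on the path, the transition state is central in both members.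

We write down where the step ends. Here the reaction energy in electronic energy between the separate, relaxed molecules of the two sides at ωB97M-V/def2-TZVP//B3LYP-D3(BJ)/def2-SVP in the gas phase for the trifluoromethyl member, 18.0 kcal/mol, and that for the methoxymethyl member, 18.4 kcal/mol, are about the same. Beside these goes one other pair of barriers, where the barrier in electronic energy above the reactant at its lowest located minimum at B3LYP-D3(BJ)/def2-SVP in the gas phase for the methoxymethyl member, 26.3 kcal/mol, is higher than that for the trifluoromethyl member, 22.6 kcal/mol.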